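Start with what you can read off the drawings. Here is the 3-chlorophenyl member: `O=[S@:5]1[CH2:1][C:7](c2cccc(Cl)c2)=[CH:8][CH2:3][O:9]1>>O=[S:5]=[O:9].Clc1cccc([C:7](=[CH2:1])[CH:8]=[CH2:3])c1`. And here is the hydrogen member: `O=[S@@:5]1[CH2:1][CH:7]=[CH:8][CH2:3][O:9]1>>O=[S:5]=[O:9].[CH2:1]=[CH:7][CH:8]=[CH2:3]`. In each you have a six-membered ring of S5, C1, C7, C8, C3 and O9, with a double bond between C7 and C8. S5 carries one further oxygen, C1 and C3 are ring methylene carbons, and C8 bears a single hydrogen. What has to happen? C1-S5 breaks and C3-O9 breaks, sulfur dioxide leaves, and a diene remains. C1-C7 rises to a double bond, C8-C3 rises to a double bond, S5-O9 rises to a double bond, and C7-C8 drops to a single bond.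

What is changed between the two? Only the group on C7: a hydrogen in one member, a 3-chlorophenyl group in the other. Where does it sit relative to the reacting atoms? No breaking bond ends on C7, but C7 stands right beside C1, the carbon that loses sulfur.

What would you expect from the structures alone? The forecaster reasoned that the aryl group would see only an isolated alkene in the closed ring. The forecaster pictured C7 in the middle of an extended conjugated system at the transition state. The aryl group should stabilize that forming system beyond what it does for the closed ring. The chlorine should weaken the donor ability of the aryl ring slightly and leave that benefit in place. The forecaster expected the 3-chlorophenyl member to have the lower barrier, by an amount typical of one conjugating substituent on a forming diene.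

What follows is electronic energy at ωB97M-V/def2-TZVP on geometries from B3LYP-D3(BJ)/def2-SVP in the gas phase wherever nothing else is named, with each barrier counted from the reactant at its lowest located minimum. The blind forecast that the 3-chlorophenyl member would have the lower barrier holds: the barrier in electronic energy above the reactant at its lowest located minimum at ωB97M-V/def2-TZVP//B3LYP-D3(BJ)/def2-SVP in the gas phase for the 3-chlorophenyl member, 23.4 kcal/mol, is lower than that for the hydrogen member, 26.0 kcal/mol. As for the size, the blind forecast of 2.0 kcal/mol for the gap by which the 3-chlorophenyl member would lie below the other, both barriers taken in electronic energy above the reactant at its lowest located minimum at ωB97M-V/def2-TZVP//B3LYP-D3(BJ)/def2-SVP in the gas phase, came out 0.6 kcal/mol too small, which counts as a hit. So what does the group on C7 do to the barrier? The barrier in electronic energy above the reactant at its lowest located minimum at ωB97M-V/def2-TZVP//B3LYP-D3(BJ)/def2-SVP in the gas phase of the 3-chlorophenyl member lies 2.6 kcal/mol below that of the hydrogen member.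

Now look at each transition state. The transition state is central in both members. Bond orders are Wiberg bond orders in the IAO basis, at B3LYP-D3(BJ)/def2-SVP. Begin with the bond that ends on C1, the neighbour of the substituted carbon. How long is it in each member? C1-S5 at the transition state of the hydrogen member, 2.30 Å, is longer than that bond at the transition state of the 3-chlorophenyl member, 2.21 Å. And how far has it come? The share of its change in bond order that C1-S5 has made at the transition state of the hydrogen member, 56%, and that at the transition state of the 3-chlorophenyl member, 52%, are about the same.

Turn now to the oxygen end of the ring, and ask the same two questions of C3-O9. C3-O9 at the transition state of the 3-chlorophenyl member, 2.01 Å, is longer than that bond at the transition state of the hydrogen member, 1.95 Å. For its progress, the share of its change in bond order that C3-O9 has made at the transition state of the hydrogen member, 57%, is smaller than that at the transition state of the 3-chlorophenyl member, 63%.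

Where does the step end? With the open diene and sulfur dioxide apart from each other. The reaction energy in electronic energy between the separate, relaxed molecules of the two sides at ωB97M-V/def2-TZVP//B3LYP-D3(BJ)/def2-SVP in the gas phase for the 3-chlorophenyl member, 10.0 kcal/mol, is higher than that for the hydrogen member, 8.8 kcal/mol. For comparison, the barrier in electronic energy above the reactant at its lowest located minimum at B3LYP-D3(BJ)/def2-SVP in the gas phase for the 3-chlorophenyl member, 19.0 kcal/mol, is lower than that for the hydrogen member, 21.5 kcal/mol.

Does the C1-S5 distance at the transition state go along with the barrier here?

In this pair the lower barrier in electronic energy above the reactant at its lowest located minimum at ωB97M-V/def2-TZVP//B3LYP-D3(BJ)/def2-SVP in the gas phase goes with the shorter C1-S5 distance at the transition state.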